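Note to self, on a fork with one pair of starting structures: `[CH:7]#[N+:8][CH2-:9]` and `CCC[C:3]1=[CH:5]CCC1`. One is a three-atom chain. C7 stands at one end, triply bonded to N8, which carries the plus charge, and C9 stands at the other end, a methylene carbon with the minus charge. The other molecule is a five-membered ring with a propyl group and one double bond. That double bond joins C3 and C5; C3 bears the propyl group and C5 a hydrogen. The chain offers two carbon ends and the double bond offers two carbon atoms, and that leaves two ways to pair them.

Path 2 is drawn as `[CH:7]#[N+:8][CH2-:9].CCC[C:3]1=[CH:5]CCC1>>CCC[C@:3]12CCC[C@H:5]1[CH:7]=[N:8][CH2:9]2`: C7-C5 forms and C9-C3 forms. Path 1 is drawn as `[CH:7]#[N+:8][CH2-:9].CCC[C:3]1=[CH:5]CCC1>>CCC[C@:3]12CCC[C@H:5]1[CH2:9][N:8]=[CH:7]2`: C7-C3 forms and C9-C5 forms. Two bonds form on each path, and on each path C3-C5 drops to a single bond. Either way the chain closes onto the ring and gives a new five-membered ring fused to the old one, and the nitrogen in that new ring ends up in a double bond to a ring carbon. What differs is the neighbour. C3 ends with four carbon neighbours on either path. On path 2 the new one is the methylene carbon C9, and on path 1 it is C7, the carbon that keeps a double bond to nitrogen.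

Open questions. How far have the new bonds come at each transition state, and does one of a pair run ahead of the other? Which pairing has the lower barrier, and is the gap large enough to name one? Where do the charges on C3 and C5 stand at each saddle point? How do the two products compare in energy?

Bonds come up now. By bond order is meant the Wiberg bond order in the IAO basis, by charge the IAO charge, at B3LYP-D3(BJ)/def2-SVP. Path 2 goes first, with C7 heading for C5 and C9 heading for C3. C7-C5 stands at 25% of its change in bond order at the transition state of path 2, and C9-C3 stands at 25% of its change in bond order. Does one of the pair run ahead? C7-C5 and C9-C3 are about equally far along at the transition state of path 2. Same questions for path 1, where C7 heads for C3 and C9 for C5. C7-C3 stands at 24% of its change in bond order at the transition state of path 1, and C9-C5 stands at 25% of its change in bond order. In the calculation, at the transition state of path 1, C9-C5 and C7-C3 are about equally far along. Where on the path do these saddle points lie? The transition state is early in both paths.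

Now the heights. Unless something else is named, an energy here is an electronic energy at ωB97M-V/def2-TZVP on geometries from B3LYP-D3(BJ)/def2-SVP in the gas phase and a barrier is counted from the separated molecules. For the two barriers themselves, the barrier in electronic energy above the separated molecules at ωB97M-V/def2-TZVP//B3LYP-D3(BJ)/def2-SVP in the gas phase on path 1, 10.0 kcal/mol, and that on path 2, 10.4 kcal/mol, are about the same. Put as a gap, the barrier in electronic energy above the separated molecules at ωB97M-V/def2-TZVP//B3LYP-D3(BJ)/def2-SVP in the gas phase of path 2 and that of path 1 lie 0.4 kcal/mol apart, which counts as about the same. Which pairing, then? Path 1 and path 2 lie too close to name a winner.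

Next, the charges at the two saddle points. The two paths are about the same in the charge on C7 and the charge on C9, all at the transition state. Over to the carbons of the former double bond, where C3 meets C7 on path 1 and C9 on path 2. Path 2 shows C5 with a charge of -0.15 e at the transition state of path 2 and C3 with a charge of -0.03 e. Path 1 shows C5 with a charge of -0.19 e at the transition state of path 1 and C3 with a charge of 0.01 e.

Past the saddle points come the two fused products. The reaction energy in electronic energy between the separate, relaxed molecules of the two sides at ωB97M-V/def2-TZVP//B3LYP-D3(BJ)/def2-SVP in the gas phase on path 1, -76.1 kcal/mol, and that on path 2, -75.7 kcal/mol, are about the same. Once more for the two barriers, the barrier in electronic energy above the separated molecules at B3LYP-D3(BJ)/def2-SVP in the gas phase on path 1, 7.3 kcal/mol, and that on path 2, 7.5 kcal/mol, are about the same.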